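The reaction is `c1ccc([C:6]#[N+:1][N-:8][C:2](c2ccoc2)=[O:3])cc1>>c1ccc(-[c:6]2[o:3][c:2](-c3ccoc3)[n:8][n:1]2)cc1`. On the left stands one open-chain molecule. A phenyl group sits on C6, and a furan ring sits on C2, attached through one of its ring carbons. C6 is triply bonded to N1, N1 is bonded to N8, and N8 is bonded to C2, the carbon of a carbonyl group whose oxygen is O3. N1 bears a formal positive charge and N8 a formal negative charge. Read in order, the chain runs C6, N1, N8, C2, O3, and the ends of this chain are C6 and O3.

The right side holds the same atoms, so the step is an isomerisation: nothing is added and nothing is lost. The product is an oxadiazole, a five-membered ring of two carbons, two nitrogens and one oxygen. The two nitrogens are neighbours in this ring, and the oxygen stands between the two carbons. Each ring carbon carries one substituent, the phenyl group on one and the furan ring on the other. The product as drawn bears no formal charges.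

What has to change between the two drawings? One new bond is needed: C6-O3 forms and closes the ring, and no bond breaks. C2-O3 drops to a single bond. N8-C2, a single bond in the reactant as drawn, gains double-bond character. C6-N1 drops to a double bond. The phenyl group and the furan ring are carried along as substituents. How high, then, is the saddle point between open chain and ring?

No structure was relaxed in a solvent: each number there rests on single points at the gas-phase geometries and is set against the gas phase; energies are electronic, at B3LYP-D3(BJ)/def2-SVP, the barrier counted from the minimum at the reactant end of the path; 0.5 kcal/mol or less counts as about the same. The calculation finds a barrier of 6.4 kcal/mol in the gas phase for this ring closure. With the conductor-like model, acetonitrile raises the barrier by 1.6 kcal/mol; toluene raises it by 0.9 kcal/mol. With SMD, acetonitrile raises the barrier by 1.7 kcal/mol; toluene raises it by 1.5 kcal/mol. Between the conductor-like model and SMD the barrier differs most for toluene: by 0.6 kcal/mol, SMD's being the higher. Charges are IAO charges. The labelled atoms are C6, the carbon bearing the phenyl group, N1 and N8, the two nitrogens of the chain, C2, the carbonyl carbon bearing the furan ring, and O3, the carbonyl oxygen; at them C6-O3 forms, C2-O3 drops to a single bond, N8-C2 gains double-bond character and C6-N1 drops to a double bond. The labelled atoms bear about as much charge, whatever its sign, at the transition state as at the reactant end of the path. In every 100 steps computed alike whose labelled atoms bear about as much charge, signs aside, at the transition state, acetonitrile in the conductor-like model lowers the barrier in 46, raises it in 18 and leaves it about the same in 36: this step belongs to the 18 with the higher barrier; in SMD acetonitrile raises this step's barrier.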